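What happens to this bicyclic compound, and which bonds should I watch?

Start with what the drawing shows on the reacting atoms, here in the reaction as written: `COB(OC)[C@@H]1C[C@@H:3]2[N:9]=[N:2][C@@:4]1(C)[N:5]=[N:6]2>>COB(OC)[C@@H]1C[CH:3]=[N:9][N:2]=[C:4]1C.[N:6]#[N:5]`. C4 carries a methyl group and is bonded to N2, to N5 and to the ring carbon that bears the dimethoxyboryl group. C3 carries one hydrogen and is bonded to N9, to N6 and to a methylene group. That methylene group links C3 to the boron-bearing carbon. One six-membered ring holds the boron-bearing carbon, the methylene group and the nitrogen pair N9 and N2, and the pair N5 and N6 forms a second bridge across the same two carbons.

The step drawn here, read from left to right, is a retro-Diels-Alder loss of dinitrogen from the bicyclic adduct of an azine and an alkene.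

Two bonds break: C4-N5 and N6-C3. The pair N5 and N6 leaves as dinitrogen. In the ring that stays, C3-N9 rises to a double bond, C4-N2 rises to a double bond and N9-N2 drops to a single bond.

Now think as a forecaster would with only these structures in hand. The forecaster reasoned that the new nitrogen triple bond and the conjugation left in the ring would make the step strongly exothermic. It expected one concerted event with no intermediate. It guessed a figure for the barrier on the grounds that dinitrogen would never add back. The forecaster thought that the tertiary, methyl-bearing C4 would tolerate partial radical or cationic character better than C3, so C4-N5 should lengthen ahead of N6-C3. The forecaster expected an early transition state because of the large exothermicity.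

Now to the calculation. For everything below, energies are given in electronic energy at B3LYP-D3(BJ)/def2-SVP in the gas phase and a barrier is counted from the minimum at the reactant end of the path, unless something else is named. Charges are IAO charges and bond orders are Wiberg bond orders in the IAO basis.

Begin with the lengths of C4-N5 and N6-C3: 1% of the way along the stretch of the path in which the bonds change, the electronic energy at B3LYP-D3(BJ)/def2-SVP in the gas phase lies 1.3 kcal/mol above the minimum at the reactant end of the path; C4-N5 measures 1.55 Å (bond order 0.89), N6-C3 measures 1.51 Å (0.92).

Where does the transition state lie? The transition state is reached at 29% of the stretch of the path in which the bonds change. The blind forecast that the transition state would be early does not hold: the two breaking bonds have made 41% of their change in bond order at the transition state, on average: by that measure (under 40% early, over 60% late) it is central; where it lies on the way, in per cent of the stretch, is another measure.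

How high is the climb to it? The climb comes out as a barrier that comes to 11.5 kcal/mol above the minimum at the reactant end of the path, in electronic energy at ωB97M-V/def2-TZVP//B3LYP-D3(BJ)/def2-SVP in the gas phase. Beside it stands a barrier that comes to 8.5 kcal/mol above the minimum at the reactant end of the path, in electronic energy at B3LYP-D3(BJ)/def2-SVP in the gas phase. The blind forecast of 22.0 kcal/mol for the barrier in electronic energy above the minimum at the reactant end of the path at B3LYP-D3(BJ)/def2-SVP in the gas phase was 13.5 kcal/mol too high.

And do C4-N5 and N6-C3 change together or one after the other? C4-N5 and N6-C3 are about equally far along at the transition state. C4-N5 is half changed at 34% of the stretch of the path in which the bonds change, and N6-C3 is half changed at 37% of that stretch. On the sequence of the two breaks, the blind forecast that C4-N5 would change before N6-C3 along the path stays open: the calculation does not settle it.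

Regarding the profile as a whole, the forecast that the path would run in one stage holds: the path has a single stage.

Now return to C4-N5 and N6-C3: 96% of the way along the stretch of the path in which the bonds change, the electronic energy at B3LYP-D3(BJ)/def2-SVP in the gas phase lies 20.4 kcal/mol below the minimum at the reactant end of the path; C4-N5 measures 2.40 Å (bond order 0.06), N6-C3 measures 2.44 Å (0.06).

The point at 96% of that stretch is not the path's end: its energy stands 14.2 kcal/mol above the minimum at the product end of the path. The calculation gives a reaction energy of -34.6 kcal/mol between the minima at the two ends of the path, in electronic energy at B3LYP-D3(BJ)/def2-SVP in the gas phase.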